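`CC[C:9](=[O:4])/[CH:3]=[C:5](/C)[O:8][C:7](=O)c1ccccn1`

Both reactants share one frame. C9 carries an ethyl group and the carbonyl oxygen O4, and it is linked to C3. C3 has a double bond to C5, and C5 carries a methyl group and the ester oxygen O8. O8 is bonded to the carbonyl carbon C7.

What differs is the group on C7: a 2-pyridyl ring in `CC[C:9](=[O:4])/[CH:3]=[C:5](/C)[O:8][C:7](=O)c1ccccn1` and a 4-chlorophenyl ring in `CC[C:9](=[O:4])/[CH:3]=[C:5](/C)[O:8][C:7](=O)c1ccc(Cl)cc1`. The change therefore sits directly on a reacting atom. O4-C7 forms and O8-C7 breaks, and the acyl group moves from O8 to O4, as in `CC[C:9](=[O:4])/[CH:3]=[C:5](/C)[O:8][C:7](=O)c1ccccn1>>CC/[C:9]([O:4][C:7](=O)c1ccccn1)=[CH:3]/[C:5](C)=[O:8]`.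

What might one expect from the ring on C7? The forecaster reasoned that an electron-poor ring would make that carbon more electrophilic. The forecaster thought that such a ring would also help to accommodate negative charge on the acyl carbonyl oxygen. The forecaster judged that the chlorine of the 4-chlorophenyl group would pull only modestly on C7 from its remote position. The forecaster argued that the ring nitrogen of the 2-pyridyl group would pull harder from its place beside the point of attachment. It expected the 2-pyridyl member to have the lower barrier, and it guessed a definite size for the gap.

For the energies, what follows is electronic energy at ωB97M-V/def2-TZVP on geometries from B3LYP-D3(BJ)/def2-SVP in the gas phase wherever nothing else is named, with each barrier counted from the reactant at its lowest located minimum. On the direction of the effect, the blind forecast that the 2-pyridyl member would have the lower barrier holds: the barrier in electronic energy above the reactant at its lowest located minimum at ωB97M-V/def2-TZVP//B3LYP-D3(BJ)/def2-SVP in the gas phase for the 4-chlorophenyl member, 16.2 kcal/mol, is higher than that for the 2-pyridyl member, 14.0 kcal/mol. In the calculation, the barrier in electronic energy above the reactant at its lowest located minimum at ωB97M-V/def2-TZVP//B3LYP-D3(BJ)/def2-SVP in the gas phase of the 2-pyridyl member lies 2.2 kcal/mol below that of the 4-chlorophenyl member. The blind forecast of 1.5 kcal/mol for the gap by which the 2-pyridyl member would lie below the other, both barriers taken in electronic energy above the reactant at its lowest located minimum at ωB97M-V/def2-TZVP//B3LYP-D3(BJ)/def2-SVP in the gas phase, came out 0.7 kcal/mol too small, which counts as a hit.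

What do the two transition states look like at C7? Take the bond that forms at the carbon carrying the varied group. Here O4-C7 at the transition state of the 4-chlorophenyl member, 1.72 Å, is longer than that bond at the transition state of the 2-pyridyl member, 1.67 Å. The oxygen that departs from the same carbon is the next question, and for that bond O8-C7 at the transition state of the 4-chlorophenyl member, 1.71 Å, is longer than that bond at the transition state of the 2-pyridyl member, 1.67 Å.

How do the two bonds compare within each member? O4-C7 at the transition state of the 4-chlorophenyl member, 1.72 Å, and O8-C7, 1.71 Å, are about the same, and O4-C7 at the transition state of the 2-pyridyl member, 1.67 Å, and O8-C7, 1.67 Å, are about the same.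

How far has each bond come? By bond order is meant the Wiberg bond order in the IAO basis, at B3LYP-D3(BJ)/def2-SVP. By that measure, at the transition state of the 4-chlorophenyl member, O4-C7 and O8-C7 are about equally far along, and the two members are about the same in the share of its change in bond order that O4-C7 has made and the share of its change in bond order that O8-C7 has made, all at the transition state. The transition state is central in both members.

Where does the step end? The reaction energy in electronic energy between the separate, relaxed molecules of the two sides at ωB97M-V/def2-TZVP//B3LYP-D3(BJ)/def2-SVP in the gas phase for the 4-chlorophenyl member, 0.4 kcal/mol, and that for the 2-pyridyl member, 0.2 kcal/mol, are about the same.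

What do the two barriers look like at the level used for the geometries? The barrier in electronic energy above the reactant at its lowest located minimum at B3LYP-D3(BJ)/def2-SVP in the gas phase for the 4-chlorophenyl member, 15.4 kcal/mol, is higher than that for the 2-pyridyl member, 13.9 kcal/mol.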